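The forecaster saw a drawing and the list of bonds that change, and it saw no number of the calculation: energies, lengths and bond orders all lay out of its sight. The drawing runs `FC(F)[CH2:9][OH:3].C[C:7](CC1OCCO1)=[O:2]>>FC(F)[CH:9]=[O:3].C[C@H:7](CC1OCCO1)[OH:2]`. The step drawn here, read from left to right, is an uncatalysed transfer of two hydrogens from an alcohol to a carbonyl group. Partner A is `[OH:3][CH2:9]C(F)F`, which bears H9, O3, H3 and C9, and partner B is `C[C:7](=[O:2])CC1OCCO1`, which bears O2 and C7.

Reading the structures comes next. On partner A, C9 carries H9, the hydroxyl oxygen O3 and a difluoromethyl group, and O3 carries H3. On partner B, the carbonyl carbon C7 bears O2, a methyl group and a methylene group. That methylene group leads on to a ring of five atoms with two oxygens. Two bonds form, H9-C7 and H3-O2, and two break, H9-C9 and O3-H3. C9-O3 rises to a double bond, and C7-O2 drops to a single bond. The drawn products are an aldehyde from partner A and a secondary alcohol from partner B.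

The forecaster pictured H9 moving as a hydride and H3 moving as a proton in one coupled exchange. It argued that the oxygen losing its proton would become a carbonyl oxygen and that the carbon gaining hydride would need its own oxygen protonated. It reasoned that the difluoromethyl group would make C9 a poor hydride donor and the aldehyde a relatively unstable product. The forecaster thought that the methyl group and the chain would make C7 a somewhat reluctant hydride acceptor. It argued that the hydride would have to cross a partly ionic arrangement with scant stabilisation, and it thought the fluorine substitution would add to the barrier. The forecaster expected the net change to be uphill, and it reasoned that an uphill transfer would place the transition state past the midpoint. The forecaster expected the hydride to stand roughly midway with a bias toward C7, and it expected the proton to stand closer to O2. The forecaster concluded that the transition state would be late.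

The calculation comes next, and here the level is ωB97M-V/def2-TZVP//B3LYP-D3(BJ)/def2-SVP in the gas phase, energies are told in electronic energy and a barrier is measured from the complex of the two partners, save where something else is named. The saddle point has a single imaginary frequency of 1349i cm-1, and the path runs in one stage.

How high does that saddle point lie? Level after level on the same structures (the saddle point and the minima on both sides, from B3LYP-D3(BJ)/def2-SVP), the barrier in electronic energy above the complex of the two partners in the gas phase reads 36.1 kcal/mol at B3LYP-D3(BJ)/def2-SVP, 41.1 kcal/mol at M06-2X/def2-TZVP, 33.7 kcal/mol at PBE0-D3(BJ)/def2-SVP, 41.4 kcal/mol at ωB97X-D/def2-TZVP and 42.3 kcal/mol at ωB97M-V/def2-TZVP. The blind forecast of 46.0 kcal/mol for the barrier in electronic energy above the complex of the two partners at ωB97M-V/def2-TZVP//B3LYP-D3(BJ)/def2-SVP in the gas phase was 3.7 kcal/mol too high. The step as a whole carries a 12.4 kcal/mol reaction energy between the minima at the two ends of the path, in electronic energy at ωB97M-V/def2-TZVP//B3LYP-D3(BJ)/def2-SVP in the gas phase.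

Reshaping the two molecules has its price, and the electronic distortion energy of partner A at B3LYP-D3(BJ)/def2-SVP in the gas phase, 59.8 kcal/mol, is larger than that of partner B, 19.5 kcal/mol. Set against this stands an electronic interaction energy of -56.7 kcal/mol between the two distorted partners at the transition state at B3LYP-D3(BJ)/def2-SVP in the gas phase.

Now the geometry, starting with the carbon-bound hydrogen. H9 begins on C9, with H9-C9 measuring 1.11 Å at the reactant end of the path, and the saddle point has H9-C9 measuring 1.32 Å at the transition state. The new bond to C7 ends with H9-C7 measuring 1.11 Å at the product end of the path, and the saddle point has H9-C7 measuring 1.37 Å at the transition state. The forecast of 1.38 Å for H9-C7 was 0.01 Å too long, which counts as a hit.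

The oxygen-bound hydrogen is the other traveller. H3 begins on O3, with O3-H3 measuring 0.98 Å at the reactant end of the path, and the optimised structure has O3-H3 measuring 1.28 Å at the transition state. The new bond to O2 ends with H3-O2 measuring 0.97 Å at the product end of the path, and the optimised structure has H3-O2 measuring 1.13 Å at the transition state. The forecast of 1.12 Å for H3-O2 was 0.01 Å too short, which counts as a hit.

How far has each bond come at this point? For that question, by bond order is meant the Wiberg bond order in the IAO basis, by charge the IAO charge, at B3LYP-D3(BJ)/def2-SVP. The forming bonds show H9-C7 with a bond order of 0.43 at the transition state and H3-O2 with a bond order of 0.51. The breaking bonds show H9-C9 with a bond order of 0.49 and O3-H3 with a bond order of 0.36. The hydride stands roughly midway but leans slightly toward C9, so the forecast of a bias toward C7 does not hold. The two carbon-oxygen bonds stand at C9-O3 with a bond order of 1.34 and C7-O2 with a bond order of 1.26.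

Progress puts these values on a common footing. H9-C7 has made 46% of its change in bond order, and H9-C9 has made 47% of its change in bond order. H9-C9 and H9-C7 are about equally far along at the transition state. H3-O2 has made 60% of its change in bond order at the transition state, and O3-H3 has made 60% of its change in bond order. O3-H3 and H3-O2 are about equally far along at the transition state. Along the path H3-O2 and H9-C7 change together.

The imaginary mode involves all four bonds. H9-C7 makes up 27% of the stretching of the four forming and breaking bonds in the imaginary mode, and H3-O2 makes up 22% of the stretching of the four forming and breaking bonds in the imaginary mode. H9-C9 makes up 22% of the stretching of the four forming and breaking bonds in the imaginary mode, and O3-H3 makes up 29% of the stretching of the four forming and breaking bonds in the imaginary mode.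

On average the four forming and breaking bonds stand at 53% of their change in bond order at the transition state. The blind forecast that the transition state would be late does not hold: this is a central transition state.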